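In `CO[C:5](=[CH2:8])[N-:4][N+:1]#[C:3]C>>CO[C:5]1=[N:4][N:1]=[C:3](C)[CH2:8]1`, a methoxy group sits on C5, a methyl group sits on C3, and C8 is a methylene end carrying two hydrogens. As drawn, from left to right, this step is a 1,5-electrocyclisation of an N-vinyl nitrile imine.

The reactant is an open chain of five atoms running C8, C5, N4, N1, C3, with the methyl group beyond C3. C8 is doubly bonded to C5, and C5 is singly bonded to N4. N4 is singly bonded to N1, and N1 is triply bonded to C3. The formal charges stand on neighbouring atoms: N4 carries the negative charge and N1 the positive one, so the molecule as a whole is neutral. C5 therefore has three neighbours: C8, N4 and the methoxy oxygen. C3 has two neighbours: N1 and the methyl carbon. The two ends of the chain are C3 and C8, and these are the atoms that become joined.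

The one bond that forms is C3-C8, and it closes the chain. Nothing breaks, and every hydrogen stays on the carbon that holds it in the reactant. C5-C8 drops to a single bond, N4-C5 rises to a double bond, and C3-N1 drops to a double bond. N4-N1 is drawn as a single bond on both sides of the arrow. The methoxy group stays on C5 and the methyl group stays on C3. What is new in `CO[C:5]1=[N:4][N:1]=[C:3](C)[CH2:8]1` is a five-membered ring of C3, N1, N4, C5 and C8, in which every atom is formally neutral and C8 is a ring methylene between C3 and C5.

Both barriers count from the reactant at its lowest located minimum, at B3LYP-D3(BJ)/def2-SVP in the gas phase, with geometries and harmonic frequencies of that level; in this class one molecule passes through the saddle point. The energy that vibrations keep at absolute zero, the zero-point energy, differs between starting point and saddle point: that difference is added. The barrier goes from 15.6 kcal/mol in electronic energy to 14.9 kcal/mol with zero-point energy: by -0.7 kcal/mol. Over 99 counted reactions of the class: a median of -0.7 kcal/mol, -0.8 kcal/mol to -0.5 kcal/mol for four in five. For a further reaction of the class: its electronic barrier less 0.7 kcal/mol, margin 0.2 kcal/mol: enough in at least four of five counted reactions. Here: 15.6 kcal/mol less 0.7 kcal/mol leaves 14.9 kcal/mol, against 14.9 kcal/mol computed: 0.0 kcal/mol apart, inside the margin.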